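The reaction `C[C:2](=[O:8])/[CH:4]=[CH:1]\[O:7][SiH2:3]c1ccco1>>C/[C:2]([O:8][SiH2:3]c1ccco1)=[CH:4]/[CH:1]=[O:7]` has one bond to make, O8-Si3, and one to break, O7-Si3. The step drawn here, read from left to right, is a 1,5-shift of a silyl group between the two oxygens of a silyl enol ether of a 1,3-dicarbonyl compound. The reactant has a chain of five atoms that runs from one oxygen to the other: O8, C2, C4, C1 and O7. At one end of this chain, O8 is the oxygen of a ketone, doubly bound to C2, and C2 also carries a methyl group. C2 is singly bound to C4. C4 and C1 each bear one hydrogen and are joined by a double bond, drawn with C2 and O7 cis across it. At the other end, O7 is singly bound to C1 and holds the silicon. Si3 has four neighbours: O7, two hydrogens and a carbon of a furan ring. That ring has five members, four carbons and one oxygen, and it is attached through the carbon next to its oxygen. No bond of the ring stands among those that change, and the methyl group and the hydrogens on Si3, C4 and C1 stay where they are. Besides O8-Si3 and O7-Si3, four bonds of the chain change their drawn order: C2-C4 rises to a double bond, C1-O7 rises to a double bond, O8-C2 drops to a single bond and C4-C1 drops to a single bond. What is new in the product `C/[C:2](=[CH:4]/[CH:1]=[O:7])[O:8][SiH2:3]c1ccco1` is an aldehyde at C1, which bears its hydrogen and the doubly bound O7, and a silyl enol ether oxygen, O8, which joins C2 to Si3. C2 now bears the methyl group, O8 and a double bond to C4, drawn with O8 and C1 cis across it. Barriers from the reactant at its lowest located minimum, in electronic energy, in the gas phase, on geometries optimised at B3LYP-D3(BJ)/def2-SVP. The barrier of this step: 5.6 kcal/mol at B3LYP-D3(BJ)/def2-SVP; 4.1 kcal/mol at ωB97M-V/def2-TZVP; the move, -1.5 kcal/mol. Over 49 steps of the class, computed alike, that change has a median of +0.1 kcal/mol; its middle eight tenths run from -0.5 kcal/mol to +0.5 kcal/mol: this step lies under the lower end of that span. The class's median move, +0.1 kcal/mol, is small: what counts on a next step of this class computed alike is the allowance: the barrier at B3LYP-D3(BJ)/def2-SVP with the median added came within 0.6 kcal/mol of the barrier at ωB97M-V/def2-TZVP in eight of ten or more of these steps. This step's own sum, 5.7 kcal/mol, misses its barrier at ωB97M-V/def2-TZVP by 1.6 kcal/mol: more than the allowance.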